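`CCOc1cc[c:7]([O:1]/[C:2](C(F)(F)F)=[N:3]/C)cc1>>CCOc1cc[c:7]([N:3](C)[C:2](C(F)(F)F)=[O:1])cc1`

`C/[N:3]=[C:2](\C(F)(F)F)[O:1][c:7]1ccc(C=O)cc1>>C[N:3]([C:2](C(F)(F)F)=[O:1])[c:7]1ccc(C=O)cc1`

Read from left to right, both reactions drawn here are of one class: each is a Chapman rearrangement.

The ethoxy member and the formyl member share one reacting core. In each reactant, an aryl imidate, the benzene ring is joined through its carbon C7 to the oxygen O1, and O1 is bound to the carbon C2. C2 carries a trifluoromethyl group and is double-bonded to N3, which bears a methyl group. In the rearrangement the C7-N3 bond forms and the C7-O1 bond breaks, and the ring passes from oxygen to nitrogen. Within the imidate unit, O1-C2 rises to a double bond and C2-N3 drops to a single bond. The trifluoromethyl group stays on C2 and the methyl group stays on N3. The one group that is changed is the ring substituent. The ethoxy member has an ethoxy group, bound to the ring through its oxygen; the formyl member has a formyl group, bound to the ring through its carbon. Each of these groups stands on the ring carbon opposite C7. That carbon is neither a reacting atom nor a neighbour of one. The products are tertiary amides: N3 carries the methyl group, the substituted ring and C2, and O1 is the carbonyl oxygen on C2.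

Each structure is the one optimised at B3LYP-D3(BJ)/def2-SVP, whatever the level of its energy; a gap is called only where it is larger than 1.0 kcal/mol; the numbers compared are electronic energies in the gas phase; either member's barrier starts from the reactant at its lowest located minimum.

At M06-2X/def2-TZVP the calculation gives 50.2 kcal/mol for the ethoxy member and 44.0 kcal/mol for the formyl member; the formyl member's is the lower by 6.2 kcal/mol.

The ethoxy member comes to a barrier of 46.1 kcal/mol at ωB97M-V/def2-TZVP, the formyl member to one of 40.4 kcal/mol; the formyl member's is the lower by 5.7 kcal/mol.

Going from M06-2X/def2-TZVP to ωB97M-V/def2-TZVP, the barrier of the ethoxy member moves by -4.1 kcal/mol, that of the formyl member by -3.6 kcal/mol; the formyl member's barrier less the ethoxy member's makes a gap of -6.2 kcal/mol before the change and of -5.7 kcal/mol after, a move of 0.5 kcal/mol.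

For the 178 pairs counted in this class, which 132 reactions make up, barriers move by 3.0 kcal/mol in the median, gaps by 0.3 kcal/mol, each taken without its sign; in eight of ten pairs the gap moves by 0.5 kcal/mol at most; of the 97 pairs whose gap is called at M06-2X/def2-TZVP, the order is kept at ωB97M-V/def2-TZVP by 88, turned round by none and too close to call for 9; the count holds this pair too.

If a further pair of this class is in question, the gap at ωB97M-V/def2-TZVP is usually found within 0.5 kcal/mol of the gap at M06-2X/def2-TZVP; a single barrier is another matter: its median move, 3.0 kcal/mol, is at least twice the gap's, 0.3 kcal/mol; these numbers leave aside how near either level comes to the truth.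

Here the gap moves by 0.5 kcal/mol and so lies within the 0.5 kcal/mol that eight of ten keep; the pair's order holds: the formyl member has the lower barrier at M06-2X/def2-TZVP and at ωB97M-V/def2-TZVP.

How often such an estimate holds was counted on some computed cases of the class; for further cases it may hold less often.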